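In `Cc1c(O)c(C)[c:4]c(c1)N(C[CH:1]=[CH2:3])C(Nc1ccccc1)=O>>Cc1c(c(C)[c:4]2[C@@H:1]([CH2:3])CN(C(Nc3ccccc3)=O)c2c1)O` the bond to be made is C1-C4, and C3-C1 drops to a single bond. No bond is drawn as breaking. The drawing shows a five-membered ring closure by an aryl radical onto an allyl group. C4 is the ring carbon that carries the unpaired electron in the reactant; on the ring it stands between the carbon bearing the nitrogen and a carbon bearing a methyl group. C1 is the inner carbon of the allyl group and C3 its terminal methylene. The allyl group stands on that nitrogen, which also bears a carbonyl group; the second nitrogen on the carbonyl bears a phenyl group. In the product the unpaired electron is drawn on C3, and C1 is a ring atom bonded to C3 and C4.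

Two questions are open about the geometry. How close do C1 and C4 stand at the transition state, and how long is C3-C1 there? The transition state has C1-C4 measuring 2.28 Å in the transition structure, alongside a C3-C1 distance of 1.35 Å in the transition structure. Set beside these, the optimised reactant has C3-C1 of length 1.32 Å at the reactant end, and the optimised product has C3-C1 at 1.48 Å at the product end. The product also has C1-C4 at 1.52 Å at the end of the path.

How high does the barrier lie, and where does the step finish in energy? For the energies, counting starts at the minimum on the reactant side, in gas-phase electronic energy. Both geometries and energies rest on a neural network potential, OrbMol v2. The calculation returns a 3.6 kcal/mol barrier. For the whole step it gives a reaction energy of -32.2 kcal/mol, from one end of the path to the other. The barrier rests on a single starting conformer. The potential was built to copy ωB97M-V with def2-TZVPD.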